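Read the drawn structures before trusting any number. Partner A is `CC(=O)[C:6]#[N+:5][O-:3]`, which bears O3, N5 and C6, and partner B is `[CH:7]#[C:2]C(F)(F)F`, which bears C2 and C7. In partner A an acetyl group sits on C6, which is drawn triply bonded to a positively charged N5, and N5 carries the negatively charged O3. In partner B a trifluoromethyl group sits on C2, while C7 bears only a hydrogen. The product `CC(=O)[c:6]1[cH:7][c:2](C(F)(F)F)[o:3][n:5]1` is a ring of five atoms, so two bonds have to be made: C6-C7 forms and O3-C2 forms. No bond is drawn as broken.

What has to be known next? How close have the two pairs of atoms come at the saddle point, where the reacting atoms form a ring of five? The optimised structure has C6-C7 at 2.16 Å and O3-C2 at 2.51 Å at the transition state. For scale, the finished ring shows C6-C7 at 1.43 Å at the product end of the path and O3-C2 at 1.35 Å.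

Distances alone say nothing about electrons, and a bond order needs a definition: the charges are IAO charges and the bond orders are of Wiberg's kind, in the IAO basis, at B3LYP-D3(BJ)/def2-SVP. By that measure the bond order of O3-C2 at the transition state, 0.15, is smaller than that of C6-C7, 0.26. How does this translate into a sequence of events? In the calculation along the path O3-C2 lags behind C6-C7. Is there a stop on the way between the two closures? The computed answer is that the path runs in one stage. Where between the two ends does the saddle point lie? According to the bond orders, the two forming bonds have made 17% of their change in bond order on average at the transition state, and this is an early transition state.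

Does one partner hand electrons to the other? The fragment charges show a net charge of 0.01 e on partner A at the transition state and a net charge of -0.01 e on partner B at the transition state.

Only now is it fair to ask about energy, and that calls for a convention: barriers are counted from the complex of the two partners; unless something else is named they are given in electronic energy, in the gas phase, at ωB97X-D/def2-SVP//B3LYP-D3(BJ)/def2-SVP. What does it cost to bend each partner into shape? On this point the electronic distortion energy of partner A at B3LYP-D3(BJ)/def2-SVP in the gas phase, 14.7 kcal/mol, is larger than that of partner B, 3.5 kcal/mol. How high is the climb itself, and how much does the answer depend on the method chosen? Here keeping the structures of the saddle point and of the minima on both sides as B3LYP-D3(BJ)/def2-SVP gave them, the barrier in electronic energy above the complex of the two partners in the gas phase is 11.8 kcal/mol at B3LYP-D3(BJ)/def2-SVP, 11.6 kcal/mol at B3LYP/6-31G(d), 9.9 kcal/mol at B3LYP-D3(BJ)/6-31G(d), 11.3 kcal/mol at PBE0-D3(BJ)/def2-TZVP and 14.5 kcal/mol at ωB97X-D/def2-SVP. Where does the step end? The path closes with a -86.5 kcal/mol reaction energy in electronic energy between the minima at the two ends of the path at ωB97X-D/def2-SVP//B3LYP-D3(BJ)/def2-SVP in the gas phase.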